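Start with what the forecaster could see, and what stayed hidden. Visible were the two drawn molecules, the list of bonds that change, and the method to be used. Hidden was every number of the calculation. Who are the two molecules? Here partner A is `[H]/N=C\[C:6]([CH3:5])(N)[OH:7]`, which bears C5, C6, O7 and H7, and partner B is `[CH:1]#[CH:3]`, which bears C1 and C3. Read the drawing with me. C6 is a tetrahedral carbon that carries the hydroxyl group with O7 and H7, an amino group, an imine substituent and the methyl carbon C5. On the way to the products C1-H7 forms and C5-C3 forms. H7-O7 breaks and C5-C6 breaks. The reacting atoms close a ring of six atoms at the transition state, and what leaves is an amide next to the imine, `[H]/N=C\C(N)=O`, along with `C=CC`.

How did the forecaster go from there to its guesses? The forecaster reasoned that moving a hydrogen from oxygen to an alkyne carbon should cost little. It thought that the migration of the methyl group would be the demanding part, because a methyl carbon would have to bond to two partners at once with a directional orbital. The forecaster judged the alkyne to be a reluctant taker of both groups. It expected the step to release energy, since a strong carbonyl group would be made and the triple bond would be traded for a double bond and a new single bond. From this balance the forecaster concluded that the barrier would be high but not prohibitive. The forecaster pictured the hydrogen on its way from the oxygen to the alkyne carbon. It expected the methyl group to hover between its old carbon and its new one. The forecaster argued that the energy release should push the saddle point toward the reactants, and that the methyl shift should pull it back, so it guessed a central transition state.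

Now to the optimised saddle point, geometry before energy. Where does the hydrogen sit? The structure has C1-H7 measuring 1.57 Å at the transition state, beside H7-O7 measuring 1.07 Å. On that hydrogen distance, the forecast of 1.45 Å for C1-H7 came out 0.12 Å too short, which counts as a hit. And the methyl carbon? You find C5-C3 measuring 2.23 Å and C5-C6 measuring 2.21 Å. The forecast of 2.25 Å for C5-C3 came out 0.02 Å too long, which counts as a hit.

How high is the climb? A convention comes in here: what follows is electronic energy at ωB97M-V/def2-TZVP on geometries from B3LYP-D3(BJ)/def2-SVP in the gas phase wherever nothing else is named, with each barrier counted from the separated molecules. The calculation gives a 78.8 kcal/mol barrier in electronic energy above the separated molecules at ωB97M-V/def2-TZVP//B3LYP-D3(BJ)/def2-SVP in the gas phase. For this height, the blind forecast of 49.0 kcal/mol for the barrier in electronic energy above the separated molecules at ωB97M-V/def2-TZVP//B3LYP-D3(BJ)/def2-SVP in the gas phase came out 29.8 kcal/mol too low.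

How far have the bonds come at that point? A word on the bookkeeping: the charges are IAO charges and the bond orders are of Wiberg's kind, in the IAO basis, at B3LYP-D3(BJ)/def2-SVP. By this count, the four forming and breaking bonds have made 36% of their change in bond order on average at the transition state. As to where the saddle point lies on the path, the blind forecast that the transition state would be central does not hold: the saddle point is early.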